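`O=[N+]([O-])c1cccc([C@H:7]2[CH:1]=[CH:4][CH2:8][S@@:3](=O)[O:9]2)c1`

Two bonds have to break, C8-S3 and C7-O9, in this reaction: `O=[N+]([O-])c1cccc([C@H:7]2[CH:1]=[CH:4][CH2:8][S@@:3](=O)[O:9]2)c1>>O=[N+]([O-])c1cccc(/[CH:7]=[CH:1]/[CH:4]=[CH2:8])c1.O=[S:3]=[O:9]`. The step drawn here, read from left to right, is a retro-hetero-Diels-Alder loss of sulfur dioxide from a sultine to a diene.

The reactant is a six-membered ring of four carbons, one sulfur and one oxygen, with one carbon-carbon double bond in it. Read round the ring, C7 is joined to O9 and to C1, C1 is double-bonded to C4, C4 is joined to the methylene carbon C8, C8 is joined to S3, and S3 is joined to O9. S3 also carries an unlabelled oxygen outside the ring, drawn with a double bond. C7 carries one hydrogen and a phenyl ring with a nitro group meta to the point of attachment. C1 and C4 carry one hydrogen each, and C8 carries two. C7 and S3 are both drawn as stereocentres with a defined configuration.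

The product side holds two separate molecules. One is the open-chain diene, the four-carbon chain C7, C1, C4, C8, with the nitrophenyl ring on C7 and a bare methylene end at C8. The other is sulfur dioxide, in which S3 holds O9 and the unlabelled oxygen. No bond forms between atoms that were unconnected in the reactant. Instead, C1-C7 rises to a double bond, C8-C4 rises to a double bond, C4-C1 drops to a single bond, and O9-S3 rises to a double bond. The C1-C7 double bond is drawn trans, with the nitrophenyl ring on C7 and C4 on C1 on opposite sides.

Each reaction energy is taken between the separate, relaxed molecules of the two sides; the two levels differ in how the energy is computed, not in the structures: the geometries are those of B3LYP-D3(BJ)/def2-SVP; the energies are electronic, in the gas phase. At B3LYP-D3(BJ)/def2-SVP this step's reaction energy is 10.4 kcal/mol; at ωB97M-V/def2-TZVP it is 5.5 kcal/mol: the reaction energy shifts by -4.9 kcal/mol. Among the 326 steps counted for this class, the shift has its median at -5.8 kcal/mol; -6.9 kcal/mol to -4.1 kcal/mol holds eight of ten; this step, one of those counted, lies inside that span. On a further step of the class, take 5.8 kcal/mol off the value at B3LYP-D3(BJ)/def2-SVP, and the result estimates that step's reaction energy at ωB97M-V/def2-TZVP, usually to within 1.7 kcal/mol, that span's farthest reach from its median; the margin tells how well the one level can stand in for the other in this class, not how accurate either is. Applied to this step, the rule turns 10.4 kcal/mol into 4.6 kcal/mol (less 5.8 kcal/mol); at ωB97M-V/def2-TZVP the calculation gives 5.5 kcal/mol, a gap of 0.9 kcal/mol, inside the margin.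

How often such an estimate holds was counted on some computed cases of the class; for further cases it may hold less often.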